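Question: for the addition of `CCC#[N+][O-]` to `O=C1C=CC(=O)C(Br)=C1`, how does the computed barrier depend on the level at which the energy is evaluated?

Start with the structures as drawn. In `CC[C:9]#[N+:5][O-:3]`, C9 carries an ethyl group and is triply bonded to N5, which bears a formal positive charge; O3, with a formal negative charge, sits at the end of the chain. In `O=C1C=CC(=O)[CH:2]=[C:6]1Br`, the double bond C6-C2 is part of a six-membered ring with two carbonyl groups. C6 carries the bromine atom and is next to one carbonyl carbon; C2 carries a hydrogen atom and is next to the other carbonyl carbon. A second ring double bond, without bromine, takes no part.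

The product `CC[C:9]1=[N:5][O:3][C@@H:2]2C(=O)C=CC(=O)[C@:6]12Br` tells which bonds change. C9-C6 forms and O3-C2 forms. C9-N5 drops to a double bond, and C6-C2 drops to a single bond. C6 and C2 become the two atoms shared by the new ring and the old one. At the saddle point the reacting atoms C9, N5, O3, C2 and C6 form a ring of five atoms.

The saddle point and the minima on both sides were optimised at B3LYP-D3(BJ)/def2-SVP in the gas phase; each other level is a single point on those geometries. How high is the barrier at the level of the geometries? What does each of the other levels give for it? By how much does each number differ from the starting one?

As a convention, energies are given in electronic energy at B3LYP-D3(BJ)/def2-SVP in the gas phase, unless something else is named, and a barrier is counted from the separated molecules. For the addition the calculation finds a 4.1 kcal/mol barrier in electronic energy above the separated molecules at B3LYP-D3(BJ)/def2-SVP in the gas phase. Keeping the name of that functional, the next single point yields a 13.5 kcal/mol barrier in electronic energy above the separated molecules at B3LYP/6-31G(d)//B3LYP-D3(BJ)/def2-SVP in the gas phase. Then comes a 3.7 kcal/mol barrier in electronic energy above the separated molecules at PBE0-D3(BJ)/def2-SVP//B3LYP-D3(BJ)/def2-SVP in the gas phase. The remaining evaluation returns a 12.5 kcal/mol barrier in electronic energy above the separated molecules at ωB97X-D/def2-TZVP//B3LYP-D3(BJ)/def2-SVP in the gas phase.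

Now the shifts, in the same order of levels. Going from B3LYP-D3(BJ)/def2-SVP to B3LYP/6-31G(d)//B3LYP-D3(BJ)/def2-SVP, in electronic energy in the gas phase, raises the barrier, counted from the separated molecules, by 9.4 kcal/mol. Going from B3LYP-D3(BJ)/def2-SVP to PBE0-D3(BJ)/def2-SVP//B3LYP-D3(BJ)/def2-SVP, in electronic energy in the gas phase, moves the barrier, counted from the separated molecules, by 0.4 kcal/mol, which counts as about the same. Going from B3LYP-D3(BJ)/def2-SVP to ωB97X-D/def2-TZVP//B3LYP-D3(BJ)/def2-SVP, in electronic energy in the gas phase, raises the barrier, counted from the separated molecules, by 8.4 kcal/mol.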